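What is the barrier of the step below in each of two kinds of calculation, where does the difference between them stand among steps of its class, and what allowance does that leave for a next step?

In `C[C:9]#[N+:3][O-:6].COc1ccc(C[C:1]#[CH:4])cc1>>COc1ccc(C[c:1]2[o:6][n:3][c:9](C)[cH:4]2)cc1`, a methyl group sits on C9, a methylene group sits on C1, and C4 carries a hydrogen atom. As drawn, from left to right, this step is a 1,3-dipolar cycloaddition of a nitrile oxide to an alkyne.

The nitrile oxide `C[C:9]#[N+:3][O-:6]` has C9 triply bonded to N3, and N3 bonded to O6. N3 bears a formal positive charge and O6 a formal negative charge. C9 and O6 are the two ends of this three-atom unit, with N3 between them. The alkyne `[CH:4]#[C:1]Cc1ccc(OC)cc1` has C1 triply bonded to C4, and C4 is the terminal carbon of the chain. The methylene group on C1 links the triple bond to a six-membered benzene ring, and that ring carries a methoxy group para to the methylene group.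

Two bonds form between the molecules. C9-C4 joins the methyl-bearing carbon to the terminal alkyne carbon, and O6-C1 joins the oxygen to the alkyne carbon that bears the methylene group. C9-N3 and C4-C1 are each drawn as a triple bond on the left and as a bond of the new ring on the right. The product `COc1ccc(C[c:1]2[cH:4][c:9](C)[n:3][o:6]2)cc1` has a new ring of five atoms and carries neither formal charge as drawn. In that ring C9 bears the methyl group, C4 its hydrogen, and C1 the methylene group with the methoxy-substituted benzene ring.

On geometries from B3LYP-D3(BJ)/def2-SVP throughout: electronic energies in the gas phase, with barriers from the separated molecules. This step's barrier is 17.4 kcal/mol at M06-2X/def2-TZVP and 14.5 kcal/mol at ωB97M-V/def2-TZVP: it moves by -2.9 kcal/mol. For that change the class's median is -2.9 kcal/mol over 111 steps computed alike; eight of ten lie between -3.8 kcal/mol and -1.5 kcal/mol; this step lies inside that span. Add the class's median to a barrier at M06-2X/def2-TZVP: in eight of ten or more of these steps the sum lay within 1.4 kcal/mol of the barrier at ωB97M-V/def2-TZVP; on a next step of the class allow for as much. For this step the sum is 14.5 kcal/mol and the barrier at ωB97M-V/def2-TZVP 14.5 kcal/mol: 0.0 kcal/mol apart, within the allowance; with nothing added the two barriers lie 2.9 kcal/mol apart; this step is one of the 111 steps counted.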